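Good, let us work through this case together. Look at the two partners of the methylthio member, `O=c1o[cH:6][cH:8][cH:1][c:2]1F` and `CS[C:4]#[C:5]C`, and start with what sits on the atoms that react. In the ring, C2 carries the fluorine and stands next to the carbonyl carbon. C6 carries a hydrogen and is bonded to the ring oxygen. Between them lie C1 and C8, each with a hydrogen of its own. In the second partner a triple bond joins C4 and C5; C5 bears a methyl group and C4 bears the methylthio group.

What happens to these atoms? Here is the reaction as drawn: `O=c1o[cH:6][cH:8][cH:1][c:2]1F.CS[C:4]#[C:5]C>>CS[C:4]1=[C:5](C)[C@:2]2(F)C(=O)O[C@H:6]1[CH:8]=[CH:1]2`. Two bonds form in the same step, C2-C5 and C6-C4. The old ring stays, and C2 and C6 are now linked through C5 and C4 as well. Go round the ring bond by bond and you see the rest of the change: C1-C8 rises to a double bond, while C2-C1 and C8-C6 each drop to a single bond. The triple bond between C4 and C5 is left as a double bond. C2 keeps its fluorine and C6 keeps its hydrogen.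

Now the series. All four members share the ring partner, the methyl group on C5 and the same two new bonds. What differs is the group on C4, and you can read its place straight off the drawings: it stands directly on a reacting atom, two bonds from C5. Beside the methylthio partner you have `CO[C:4]#[C:5]C`, the methoxy member, `C[C:5]#[C:4]c1ccccc1`, the phenyl member, and `C[C:5]#[C:4]Br`, the bromo member. In every product the group stays on C4, as in `C[C:5]1=[C:4](Br)[C@@H:6]2OC(=O)[C@@:2]1(F)[CH:1]=[CH:8]2`.

How do you sort these four? Use the atom bonded to C4. In the methylthio and methoxy members that atom is sulfur or oxygen, and each of these carries a methyl group. In the phenyl member it is a ring carbon. In the bromo member it is a single bromine atom.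

What does the drawing leave open? It gives you no height for any barrier, and it leaves open which other quantity changes along with that height from member to member. Those are the questions to carry forward, one quantity at a time.

Before any number, a word on convention: unless something else is named, an energy here is an electronic energy at ωB97M-V/def2-TZVP on geometries from B3LYP-D3(BJ)/def2-SVP in the gas phase, and a barrier is counted from the separated molecules. How high is the climb for each group on C4? In rising order of the barrier in electronic energy above the separated molecules at ωB97M-V/def2-TZVP//B3LYP-D3(BJ)/def2-SVP in the gas phase: the methoxy member, 19.0 kcal/mol, and the methylthio member, 19.3 kcal/mol, about the same; the bromo member, 20.7 kcal/mol, and the phenyl member, 21.5 kcal/mol, about the same.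

Which quantity do you try next? Take the whole reaction, from the separate partners to the product. In rising order of the reaction energy in electronic energy between the separate, relaxed molecules of the two sides at ωB97M-V/def2-TZVP//B3LYP-D3(BJ)/def2-SVP in the gas phase: the methoxy member, -47.1 kcal/mol; the bromo member, -45.7 kcal/mol; the methylthio member, -41.3 kcal/mol; the phenyl member, -39.7 kcal/mol. Does the reaction energy go along with the barrier here? Among the four members, in three of the four pairs that differ in both, the lower barrier in electronic energy above the separated molecules at ωB97M-V/def2-TZVP//B3LYP-D3(BJ)/def2-SVP in the gas phase goes with the lower reaction energy between the separate, relaxed molecules of the two sides, in the other one with the higher.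

Turn now to the transition state itself. By bond order is meant the Wiberg bond order in the IAO basis, at B3LYP-D3(BJ)/def2-SVP. Where on the path does the saddle point sit? In the calculation, the transition state is early in all four members. How far have the two new bonds come there? Start with the members bearing oxygen and sulfur on C4: the two forming bonds have made 31% of their change in bond order on average at the transition state of the methoxy member, and the two forming bonds have made 32% of their change in bond order on average at the transition state of the methylthio member. The phenyl and bromo members come next: the two forming bonds have made 34% of their change in bond order on average at the transition state of the phenyl member, and the two forming bonds have made 31% of their change in bond order on average at the transition state of the bromo member.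

How evenly do the two bonds change? In rising order of the synchronicity at the transition state: the methoxy member, 0.71; the bromo member, 0.78; the methylthio member, 0.85; the phenyl member, 0.96. Two members have a fact of their own to add here. At the transition state of the methoxy member, C6-C4 is further along than C2-C5, and at the transition state of the phenyl member, C6-C4 and C2-C5 are about equally far along.

Bond orders give you one view of the saddle point, and distances give you another. Begin with C2-C5, the bond from the fluorine-bearing carbon to the methyl-bearing carbon. In rising order of the length of C2-C5 at the transition state: the phenyl member, 2.24 Å; the methylthio member, 2.33 Å; the bromo member, 2.43 Å; the methoxy member, 2.50 Å. Does the C2-C5 distance go along with the barrier? Among the four members, in three of the four pairs that differ in both, the lower barrier in electronic energy above the separated molecules at ωB97M-V/def2-TZVP//B3LYP-D3(BJ)/def2-SVP in the gas phase goes with the longer C2-C5 distance at the transition state, in the other one with the shorter.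

Now look at C6-C4, the bond to the carbon that carries the group you have been sorting. In rising order of the length of C6-C4 at the transition state: the methoxy member, 2.06 Å; the bromo member, 2.13 Å, and the methylthio member, 2.15 Å, about the same; the phenyl member, 2.19 Å. And does the C6-C4 distance go along with the barrier? Among the four members, in every pair that differs in both, the lower barrier in electronic energy above the separated molecules at ωB97M-V/def2-TZVP//B3LYP-D3(BJ)/def2-SVP in the gas phase goes with the shorter C6-C4 distance at the transition state; in one further pair the barrier differs though that distance does not.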